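Notes on this ketene pair: `CC[CH:7]=[C:9]=O.FC(F)(F)C=[C:6]=[O:1]>>CC[C@H:7]1[C:9](=O)[O:1]/[C:6]1=C/C(F)(F)F`.

Start with what hangs where. The left side holds two ketenes. In `CC[CH:7]=[C:9]=O`, C7 carries an ethyl group and a hydrogen and is double-bonded to C9, and C9 has its second double bond to an unlabelled oxygen. In `[O:1]=[C:6]=CC(F)(F)F`, the trifluoromethyl group stands one atom away from the reacting centre. It sits on an unlabelled carbon that also holds a hydrogen, and that carbon is double-bonded to C6. C6 has its second double bond to O1. So the ethyl group is directly on a labelled atom, and the trifluoromethyl group is next to one.

Now the right side. The product `CC[C@H:7]1[C:9](=O)[O:1]/[C:6]1=C/C(F)(F)F` has a four-membered ring with one oxygen in it, a beta-lactone. Walking round the ring by label goes C7, C9, O1, C6 and back to C7. Set that against the left side. C7 and C9 were bonded in the ethyl ketene, and C6 and O1 were bonded in the trifluoromethyl ketene. The connections between the two molecules are the new ones, so two bonds form: C7-C6 and C9-O1. C7-C9 drops to a single bond, and C6-O1 drops to a single bond. The ethyl ketene therefore enters through its carbon-carbon double bond, the trifluoromethyl ketene through its carbon-oxygen double bond.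

The double bonds that stay are worth noting. C9 keeps its bond to the unlabelled oxygen, which is now the ring carbonyl group. C6 keeps its double bond to the unlabelled carbon, which puts an alkene outside the ring with the trifluoromethyl group on its far end. No bond to hydrogen changes, and neither side has a formal charge. Every atom of both ketenes ends up in the one product. C7 now holds four different groups: hydrogen, ethyl, C9 and C6. It is a stereocentre in the product as drawn.

No structure was relaxed in a solvent: each number there rests on single points at the gas-phase geometries and is set against the gas phase; energies are electronic, at B3LYP-D3(BJ)/def2-SVP, the barrier counted from the complex of the two partners; 0.5 kcal/mol or less counts as about the same. The calculation finds a barrier of 15.1 kcal/mol in the gas phase. With the conductor-like model, acetonitrile lowers the barrier by 7.0 kcal/mol; toluene lowers it by 3.8 kcal/mol. With SMD, acetonitrile lowers the barrier by 7.1 kcal/mol; toluene lowers it by 3.0 kcal/mol. Between the conductor-like model and SMD the barrier differs most for toluene: by 0.8 kcal/mol, SMD's being the higher. By charge is meant the IAO charge. The labelled atoms as drawn are C7 and C9 of the ethyl ketene and C6 and O1 of the trifluoromethyl ketene; C7-C6 and C9-O1 form, while C7-C9 and C6-O1 each drop to a single bond. At the transition state the labelled atoms bear 0.15 e more charge, signs aside, than at the reactant end of the path. Take the 2,962 steps computed alike whose labelled atoms bear over 0.10 e more charge, signs aside, at the transition state: in every 100 of them acetonitrile in the conductor-like model lowers the barrier in 71, leaves it about the same in 20 and raises it in 9; this step is among the 71 with the lower barrier; in SMD acetonitrile lowers this step's barrier.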